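The bonds to be made and broken are read from the labelled reaction `C[C:1](=[CH2:2])[CH-:5][N+:6]#[C:3]CC#N>>C[C:1]1=[CH:5][N:6]=[C:3](CC#N)[CH2:2]1`: one bond forms, C3-C2, and none breaks outright. The step drawn here, read from left to right, is a 1,5-electrocyclisation of a C-vinyl nitrile ylide. The reactant is an open chain with two formal charges, a negative one on C5 and a positive one on N6, and N6 is triply bonded to C3. C3 bears a cyanomethyl group, and C2 is the methylene end of the vinyl group. C1 bears a methyl group, and C5 carries one hydrogen. The new bond C3-C2 closes the ring. C1-C2 drops to a single bond, and C5-C1 rises to a double bond. The triple bond at the positively charged nitrogen of the reactant is a double bond in the product. The product carries no formal charge and contains a five-membered ring with one nitrogen atom. C2 is a ring methylene group in this molecule. Both reaction energies are differences between the reactant and the product, each at its lowest located minimum, product side less reactant side; the class is one in which one molecule becomes another; a single level serves throughout, B3LYP-D3(BJ)/def2-SVP in the gas phase, for geometries and harmonic frequencies too; 298.15 K, every species an ideal gas at 1 atm. In electronic energy the reaction energy is -41.0 kcal/mol, in free energy -38.1 kcal/mol: this step's correction comes to +2.9 kcal/mol. The entropy term alone comes to +1.9 kcal/mol: as many molecules leave as entered, and what changes is mostly vibration; beside the entropy term stands +1.0 kcal/mol of zero-point energy and thermal enthalpy. For the 14,077 computed steps of whatever class in which one molecule becomes another, the largest with 26 non-hydrogen atoms, the median of the corrections is 0.0 kcal/mol and four in five fall between -1.7 kcal/mol and +2.8 kcal/mol; so a step of no known class is estimated by its electronic reaction energy unchanged, with 2.8 kcal/mol as the margin. In this one class 99 steps are counted: median correction +3.4 kcal/mol, four fifths of them between +2.6 kcal/mol and +4.0 kcal/mol; this step's own correction lies inside that range. To estimate the reaction energy in free energy of a further step of this class, add 3.4 kcal/mol to its electronic reaction energy and allow 0.8 kcal/mol, as far as that range reaches from the median; both margins are on the correction between the two kinds of energy, neither on the level's own error. Worked on this step, the rule by the count of molecules keeps -41.0 kcal/mol; computed: -38.1 kcal/mol; 2.9 kcal/mol apart, outside the count's margin of 2.8 kcal/mol. By the class's median, -41.0 kcal/mol plus 3.4 kcal/mol, the estimate for this step is -37.6 kcal/mol: a gap of 0.5 kcal/mol to the computed -38.1 kcal/mol, inside the class's margin of 0.8 kcal/mol; here the class's rule comes nearer. With the geometries unchanged, a better level, ωB97M-V/def2-TZVP, gives this step an electronic reaction energy of -48.9 kcal/mol.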